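The question: how high is the barrier of this step at each of several levels of theory, and what does going from the level of its geometry to each other level do to that barrier?

In `CCS/[CH:6]=[CH:4]/[CH:8]=[CH2:7].CCOC(=O)[C:9]#[CH:5]>>CCOC(=O)[C:9]1=[CH:5][CH2:7][CH:8]=[CH:4][C@@H:6]1SCC`, an ethylthio group sits on C6, one end of the chain C6, C4, C8, C7, and the other end, C7, is a methylene end with no substituent. On the alkyne the ethyl ester group sits on C9, and C5 carries only a hydrogen. The drawing pairs the substituted end of the chain with the substituted alkyne carbon, and the two unsubstituted ends with each other: C6-C9 and C7-C5 are the two bonds that form. The product holds a ring of six carbons: C9, C5, C7, C8, C4 and C6. C8-C4 rises to a double bond, while C7-C8 and C4-C6 each drop to a single bond and C5-C9 drops from a triple to a double bond. At the saddle point the reacting atoms form a ring of six atoms. As drawn, from left to right, this step is a Diels-Alder reaction with an alkyne as the dienophile. Turning an acyl group about its bond to the alkyne carbon can give more than one saddle point, and only one of them is given here, so its barrier is not shown to be the lowest; in a check of twelve reactions of ester and ketone alkynes (b3lyp-d3bj with def2-svp, three starts each, one group turned) two or three were found, the next about as high as the lowest on ten.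

The saddle point and the minima on both sides were optimised at B3LYP-D3(BJ)/def2-SVP in the gas phase; every other level is a single point on those geometries. Which way does the barrier shift with each single point, and by how much? Unless something else is named, an energy here is an electronic energy at B3LYP-D3(BJ)/def2-SVP in the gas phase and a barrier is counted from the separated molecules.

The first single point keeps the functional of the geometry's level and changes the basis set. In the calculation, from B3LYP-D3(BJ)/def2-SVP to B3LYP-D3(BJ)/6-31G(d)//B3LYP-D3(BJ)/def2-SVP the barrier, counted from the separated molecules, moves by 0.1 kcal/mol: the two values count as about the same; both barriers are in electronic energy in the gas phase. The next single point keeps that basis set and changes the functional. From B3LYP-D3(BJ)/def2-SVP to M06-2X/6-31G(d)//B3LYP-D3(BJ)/def2-SVP the barrier, counted from the separated molecules, rises by 4.8 kcal/mol; both barriers are in electronic energy in the gas phase. A third single point changes functional and basis set at once. From B3LYP-D3(BJ)/def2-SVP to PBE0-D3(BJ)/def2-TZVP//B3LYP-D3(BJ)/def2-SVP the barrier, counted from the separated molecules, rises by 2.1 kcal/mol; both barriers are in electronic energy in the gas phase. The last single point has the basis set of the geometry's level and yet another functional. From B3LYP-D3(BJ)/def2-SVP to ωB97X-D/def2-SVP//B3LYP-D3(BJ)/def2-SVP the barrier, counted from the separated molecules, rises by 5.7 kcal/mol; both barriers are in electronic energy in the gas phase.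

Now the barriers themselves, in the same order of levels. Level after level on the same structures (the saddle point and the minima on both sides, from B3LYP-D3(BJ)/def2-SVP), the barrier in electronic energy above the separated molecules in the gas phase reads 7.0 kcal/mol at B3LYP-D3(BJ)/def2-SVP, 6.9 kcal/mol at B3LYP-D3(BJ)/6-31G(d), 11.8 kcal/mol at M06-2X/6-31G(d), 9.1 kcal/mol at PBE0-D3(BJ)/def2-TZVP and 12.7 kcal/mol at ωB97X-D/def2-SVP.

And what of the energy of the step from one end to the other? The calculation gives a -74.0 kcal/mol reaction energy at B3LYP-D3(BJ)/def2-SVP in the gas phase, in electronic energy, between the separate, relaxed molecules of the two sides. Next in the order of levels come a -73.8 kcal/mol reaction energy at B3LYP-D3(BJ)/6-31G(d)//B3LYP-D3(BJ)/def2-SVP in the gas phase, in electronic energy, between the separate, relaxed molecules of the two sides and a -75.7 kcal/mol reaction energy at M06-2X/6-31G(d)//B3LYP-D3(BJ)/def2-SVP in the gas phase, in electronic energy, between the separate, relaxed molecules of the two sides. The remaining two single points give a -74.5 kcal/mol reaction energy at PBE0-D3(BJ)/def2-TZVP//B3LYP-D3(BJ)/def2-SVP in the gas phase, in electronic energy, between the separate, relaxed molecules of the two sides and a -79.3 kcal/mol reaction energy at ωB97X-D/def2-SVP//B3LYP-D3(BJ)/def2-SVP in the gas phase, in electronic energy, between the separate, relaxed molecules of the two sides. Outside that comparison, ωB97M-V/def2-TZVP, which benchmarks usually find more accurate, gives this step a barrier of 15.6 kcal/mol and a reaction energy of -70.5 kcal/mol on the same geometries.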